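The bonds to be made and broken stand in the labelled reaction `CC/[N:9]=[CH:5]/[CH:3]=[CH:2]\[O:7][Si:4](C)(C)C>>CC[N:9](/[CH:5]=[CH:3]\[CH:2]=[O:7])[Si:4](C)(C)C`: N9-Si4 forms and O7-Si4 breaks. The reactant `CC/[N:9]=[CH:5]/[CH:3]=[CH:2]\[O:7][Si:4](C)(C)C` has silicon on oxygen at one end of a chain of five atoms, O7, C2, C3, C5 and N9, and the product `CC[N:9](/[CH:5]=[CH:3]\[CH:2]=[O:7])[Si:4](C)(C)C` has it on nitrogen at the other end. No atom enters or leaves, so the two structures are isomers, and the trimethylsilyl group changes its place along the chain. Valence settles the rest of the bookkeeping. N9 starts with a double bond to C5 and a single bond to an ethyl group; with Si4 as a new neighbour it has three single bonds, so N9-C5 drops to a single bond. O7 starts with two single bonds, to C2 and Si4; it keeps C2 as its one neighbour, so C2-O7 rises to a double bond. C2 cannot hold two double bonds, so C3-C2 drops to a single bond. C5 now has a single bond to N9, so C5-C3 rises to a double bond. The chain has two double bonds on either side of the step, and they stand one position further on. The reactant combines an imine with a silyl enol ether; the product has a silylated nitrogen on a carbon-carbon double bond that leads to an aldehyde group. In the reactant C5 and O7 stand cis on the carbon-carbon double bond, and in the product N9 and C2 stand cis on theirs. Neither structure bears a formal charge. All six bonds change in the same step. How high is the saddle point that joins these two structures?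

Energies are electronic, at B3LYP-D3(BJ)/def2-SVP; the barrier is counted from the minimum at the reactant end of the path; each number in a solvent rests on single points at the gas-phase geometries and is set against the gas phase; 0.5 kcal/mol or less counts as about the same. The calculation gives this transfer of Si4 from O7 to N9 a barrier of 9.1 kcal/mol in the gas phase. In acetonitrile the conductor-like model lowers the barrier by 1.1 kcal/mol and SMD lowers it by 1.1 kcal/mol. In toluene the conductor-like model lowers the barrier by 0.6 kcal/mol and SMD lowers it by 0.5 kcal/mol: the second counts as about the same as in the gas phase. Acetonitrile and toluene leave the barrier about where the other does, 0.5 kcal/mol apart, both in the conductor-like model. By charge is meant the IAO charge. The labelled atoms are, as drawn, the nitrogen N9, the carbons C5, C3 and C2, the oxygen O7 and the silicon Si4; at them N9-Si4 forms, O7-Si4 breaks, C5-C3 and C2-O7 rise to double bonds, and N9-C5 and C3-C2 drop to single bonds. At the transition state the labelled atoms bear about as much charge, signs aside, as at the reactant end of the path. In every 100 steps computed alike whose labelled atoms bear about as much charge, signs aside, at the transition state, acetonitrile in the conductor-like model lowers the barrier in 54, raises it in 13 and leaves it about the same in 33: this step belongs to the 54 with the lower barrier; in SMD acetonitrile lowers this step's barrier.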